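The bonds to make and break in `C[CH2:3][OH:1].COC(=O)c1ccc([N:9]=[CH2:8])cc1>>C[CH:3]=[O:1].COC(=O)c1ccc([NH:9][CH3:8])cc1` can be read straight off the drawing: H3-C3 and O1-H1 break, and H3-C8 and H1-N9 form. The alcohol gives up H3 from C3 and H1 from O1. The imine takes H3 onto C8 and H1 onto N9. As drawn, C3-O1 rises to a double bond, which gives the aldehyde, and C8-N9 drops to a single bond, which gives the secondary amine. The ester group and the ring that carries N9 come through the step unchanged as drawn. The step drawn here, read from left to right, is an uncatalysed transfer of two hydrogens from an alcohol to an imine.

Anyone planning around this step has two questions. How high is the barrier, and what does the reaction energy come to? A third question comes with any computed result: how far do those numbers depend on the level used?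

The saddle point and the minima on both sides were optimised at B3LYP-D3(BJ)/def2-SVP in the gas phase, and every other level here is a single point on those geometries. What follows is electronic energy at B3LYP-D3(BJ)/def2-SVP in the gas phase, with each barrier counted from the separated molecules, wherever nothing else is named. The calculation finds a 15.5 kcal/mol barrier in electronic energy above the separated molecules at B3LYP-D3(BJ)/def2-SVP in the gas phase. For the two sides of the equation, it arrives at a reaction energy that comes to -16.6 kcal/mol in electronic energy between the separate, relaxed molecules of the two sides at B3LYP-D3(BJ)/def2-SVP in the gas phase.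

What happens if the basis set stays and the method changes? One level here does that, and it yields a 21.0 kcal/mol barrier in electronic energy above the separated molecules at B3LYP/def2-SVP//B3LYP-D3(BJ)/def2-SVP in the gas phase. The two sides of the equation now stand at a reaction energy that comes to -16.4 kcal/mol in electronic energy between the separate, relaxed molecules of the two sides at B3LYP/def2-SVP//B3LYP-D3(BJ)/def2-SVP in the gas phase. Set against B3LYP-D3(BJ)/def2-SVP, B3LYP/def2-SVP//B3LYP-D3(BJ)/def2-SVP raises the barrier, counted from the separated molecules, by 5.5 kcal/mol; both barriers are in electronic energy in the gas phase.

Now turn it round: what happens if the method stays and the basis set changes? This route brings a 21.4 kcal/mol barrier in electronic energy above the separated molecules at B3LYP-D3(BJ)/def2-TZVP//B3LYP-D3(BJ)/def2-SVP in the gas phase. The matching figure for the overall change is a reaction energy that comes to -14.1 kcal/mol in electronic energy between the separate, relaxed molecules of the two sides at B3LYP-D3(BJ)/def2-TZVP//B3LYP-D3(BJ)/def2-SVP in the gas phase. Set against B3LYP-D3(BJ)/def2-SVP, B3LYP-D3(BJ)/def2-TZVP//B3LYP-D3(BJ)/def2-SVP raises the barrier, counted from the separated molecules, by 5.9 kcal/mol; both barriers are in electronic energy in the gas phase.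

Two levels with other functionals remain, and a practical reader will want those numbers beside the first ones. The first of them delivers a 26.6 kcal/mol barrier in electronic energy above the separated molecules at M06-2X/def2-TZVP//B3LYP-D3(BJ)/def2-SVP in the gas phase. Its figure for the overall change is a reaction energy that comes to -12.8 kcal/mol in electronic energy between the separate, relaxed molecules of the two sides at M06-2X/def2-TZVP//B3LYP-D3(BJ)/def2-SVP in the gas phase. Set against B3LYP-D3(BJ)/def2-SVP, M06-2X/def2-TZVP//B3LYP-D3(BJ)/def2-SVP raises the barrier, counted from the separated molecules, by 11.1 kcal/mol; both barriers are in electronic energy in the gas phase.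

The last level, with its own functional and its own basis set, comes to a 24.7 kcal/mol barrier in electronic energy above the separated molecules at ωB97X-D/6-311+G(d,p)//B3LYP-D3(BJ)/def2-SVP in the gas phase. For the overall change it has a reaction energy that comes to -14.8 kcal/mol in electronic energy between the separate, relaxed molecules of the two sides at ωB97X-D/6-311+G(d,p)//B3LYP-D3(BJ)/def2-SVP in the gas phase. Set against B3LYP-D3(BJ)/def2-SVP, ωB97X-D/6-311+G(d,p)//B3LYP-D3(BJ)/def2-SVP raises the barrier, counted from the separated molecules, by 9.2 kcal/mol; both barriers are in electronic energy in the gas phase.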